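In the reactant `C[C:3](=O)[O:8][C:6](O)=[C:4]=N` the acetyl carbon C3 carries a methyl group and a carbonyl oxygen and is tied through the ester oxygen O8 to C6. C6 bears a hydroxyl group and is drawn with a double bond to C4, which in turn is doubly bonded to a nitrogen that carries one hydrogen. In the product `[H]/N=[C:4](/[C:3](C)=O)[C:6](O)=[O:8]` the acetyl group sits on C4, the nitrogen is that of an imine, and C6 has become the carbon of a carboxylic acid group. Two bonds change as drawn. C4-C3 forms. C3-O8 breaks. Alongside them, C6-O8 rises to a double bond and C6-C4 drops to a single bond. The reacting atoms C3, O8, C6 and C4 close a ring of four atoms at the transition state.

The forecaster reasoned that O8 feeds electron density into the double bond between C6 and C4, so that C4 should act as a nucleophile toward the ester carbonyl carbon C3. It therefore expected the new carbon-carbon bond to develop while C3 moves toward a tetrahedral arrangement, and it expected the carbon-oxygen bond to give way only afterwards. The forecaster pictured an addition phase and an elimination phase joined by a single transition state. The forecaster judged that the tetrahedral-like arrangement at C3 would place that transition state centrally. For the barrier, the forecaster thought that the four-membered ring and the loss of ester conjugation would add cost, and that the nucleophilic carbon and the energy released would temper it.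

Two conventions are needed to follow the path: unless something else is named, an energy here is an electronic energy at B3LYP-D3(BJ)/def2-SVP in the gas phase, and a barrier is counted from the minimum at the reactant end of the path, and the bond orders are of Wiberg's kind, in the IAO basis.

What deserves attention on the reactant side of the summit is the distance between C4 and the acetyl carbon, set against the state of the ester linkage. The calculation gives this as follows for the molecule: 49% into the stretch of the path in which the bonds change, the electronic energy at B3LYP-D3(BJ)/def2-SVP in the gas phase stands at 25.6 kcal/mol above the minimum at the reactant end of the path; C4-C3 is 2.44 Å long (bond order 0.04), C3-O8 is 1.48 Å long (0.81).

Where does the summit lie? According to the calculation, the transition state lies at 63% of the stretch of the path in which the bonds change. The climb comes out as a 39.2 kcal/mol barrier in electronic energy above the minimum at the reactant end of the path at B3LYP-D3(BJ)/def2-SVP in the gas phase. A single-point energy on the same geometry gives a 41.2 kcal/mol barrier in electronic energy above the minimum at the reactant end of the path at ωB97M-V/def2-TZVP//B3LYP-D3(BJ)/def2-SVP in the gas phase. On the height, the blind forecast of 32.0 kcal/mol for the barrier in electronic energy above the minimum at the reactant end of the path at B3LYP-D3(BJ)/def2-SVP in the gas phase came out 7.2 kcal/mol too low. On the location, the blind forecast that the transition state would be central does not hold: judged by how far the bond changes have come, the transition state is early.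

Beyond the summit the same two contacts are the ones to watch, now with the acetyl group between its old and its new partner. The calculation finds that 74% into the stretch of the path in which the bonds change, the electronic energy at B3LYP-D3(BJ)/def2-SVP in the gas phase stands at 25.0 kcal/mol above the minimum at the reactant end of the path; C4-C3 is 1.97 Å long (bond order 0.58), C3-O8 is 1.96 Å long (0.20).

Do the two bonds change one after the other? The calculation locates the midpoints of the two changes: C4-C3 is half changed at 70% of the stretch of the path in which the bonds change, and C3-O8 is half changed at 62% of that stretch. On the sequence, the blind forecast that C4-C3 would change before C3-O8 along the path has the numbers leaning against it: they put C3-O8 ahead, though not by enough on every measure for a firm call. On the form of the path as a whole, the forecast that the path would run in two stages holds: the path runs in two stages through a single transition state, with no minimum between them.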